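I start with the drawing. `C=C/[CH:1]=[N+:8](/C)[O-:2]` carries a vinyl group and a hydrogen on C1, and C1 is double-bonded to N8. N8 bears a methyl group and O2. N8 holds the positive formal charge and O2 the negative one. `C[C:7]#[C:9]C=O` has a triple bond between C7 and C9. C7 bears a methyl group. C9 bears the aldehyde group. Now the whole step: `C=C/[CH:1]=[N+:8](/C)[O-:2].C[C:7]#[C:9]C=O>>C=C[C@@H:1]1[N:8](C)[O:2][C:9](C=O)=[C:7]1C`. The step drawn here, read from left to right, is a 1,3-dipolar cycloaddition of a nitrone to an alkyne. I read the changes off the structures. C1-C7 forms. O2-C9 forms. C1-N8 drops to a single bond, and C7-C9 drops to a double bond. A ring closes through C1, N8, O2, C9 and C7.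

I want the height of the saddle point on this path. Which kind of energy do I quote? From which zero do I count? I fix a convention now. Unless something else is named, barriers are counted from the separated molecules and given in electronic energy, in the gas phase, at ωB97M-V/def2-TZVP//B3LYP-D3(BJ)/def2-SVP. On that convention I write down a barrier of 13.2 kcal/mol above the separated molecules, in electronic energy at ωB97M-V/def2-TZVP//B3LYP-D3(BJ)/def2-SVP in the gas phase.

Now I go through the kinds of energy, one at a time. With zero-point energy I note a barrier of 14.4 kcal/mol above the separated molecules, in electronic energy with zero-point energy at ωB97M-V/def2-TZVP//B3LYP-D3(BJ)/def2-SVP in the gas phase. The enthalpy of activation is the difference in enthalpy between the transition state and the starting point of the count. For this step I get a barrier of 13.7 kcal/mol above the separated molecules, in enthalpy at ωB97M-V/def2-TZVP//B3LYP-D3(BJ)/def2-SVP in the gas phase. Free energy comes after that, and I note a barrier of 27.7 kcal/mol above the separated molecules, in free energy (harmonic, 1 atm) at ωB97M-V/def2-TZVP//B3LYP-D3(BJ)/def2-SVP in the gas phase. I treat the low modes after Grimme, and the calculation has a barrier of 27.9 kcal/mol above the separated molecules, in free energy (low modes after Grimme, 1 atm) at ωB97M-V/def2-TZVP//B3LYP-D3(BJ)/def2-SVP in the gas phase. Then I change the standard state in the harmonic treatment, which gives a barrier of 25.8 kcal/mol above the separated molecules, in free energy (harmonic, 1 M) at ωB97M-V/def2-TZVP//B3LYP-D3(BJ)/def2-SVP in the gas phase. I keep that standard state and go back to the Grimme treatment, and I note a barrier of 26.0 kcal/mol above the separated molecules, in free energy (low modes after Grimme, 1 M) at ωB97M-V/def2-TZVP//B3LYP-D3(BJ)/def2-SVP in the gas phase.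

Now the zero. The two partners can also sit together before they react. From there I write down a barrier of 20.8 kcal/mol above the complex of the two partners, in electronic energy at ωB97M-V/def2-TZVP//B3LYP-D3(BJ)/def2-SVP in the gas phase. In free energy the same complex gives a barrier of 22.4 kcal/mol above the complex of the two partners, in free energy (harmonic, 1 M) at ωB97M-V/def2-TZVP//B3LYP-D3(BJ)/def2-SVP in the gas phase. How far apart do the two zeros lie? Counted from the complex of the two partners the barrier in electronic energy at B3LYP-D3(BJ)/def2-SVP in the gas phase is 10.5 kcal/mol higher than counted from the separated molecules. The depth of the complex is no sharp number here: in a double-zeta basis close partners borrow each other's basis functions, and that lowers both the complex and the transition state by a few kcal/mol against the separated molecules.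

Where does the step lead? The step shows a reaction energy of -32.6 kcal/mol between the minima at the two ends of the path, in electronic energy at B3LYP-D3(BJ)/def2-SVP in the gas phase. The step has a reaction energy of -38.3 kcal/mol between the minima at the two ends of the path, in electronic energy at ωB97M-V/def2-TZVP//B3LYP-D3(BJ)/def2-SVP in the gas phase.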